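Forecast first, calculation after. On seeing the two molecules, the forecaster thought of a ring closure in which the two new bonds would not develop evenly. The forecaster reasoned that the amino lone pair should push electron density to the carbon bearing the two methyl groups. It reasoned that the middle carbon of the other molecule, flanked by oxygen and nitrogen, should be the spot that takes the attack. The carbon-carbon bond was expected to carry the reaction, and the nitrogen was expected to close onto the remaining carbon afterwards.

On the barrier, the forecaster argued that the amino group should bring it down. The forecaster also argued that the two methyl groups on the carbon that becomes quaternary should push it up. With no solvent to steady the separating charge, it expected a moderate value in between.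

On geometry, the forecaster pictured the carbon-carbon contact as developed but still stretched beyond a single bond, and it pictured the nitrogen-carbon contact as still long. Because only one bond would have developed and the ring would still be open, the forecaster concluded that the transition state should be early.

Now what the drawings say. Names for later: partner A is `C[C:1](C)=[CH:5]N`, which bears C1 and C5, and partner B is `C[N:4]=[C:8]=O`, which bears N4 and C8. The reaction is `C[N:4]=[C:8]=O.C[C:1](C)=[CH:5]N>>C[N:4]1[C:8](=O)[C:1](C)(C)[CH:5]1N`. C8-C1 forms and N4-C5 forms, which gives the four-membered ring of `C[N:4]1[C:8](=O)[C:1](C)(C)[CH:5]1N`. C1-C5, drawn double in partner A, drops to a single bond. N4-C8, drawn double in partner B, drops to a single bond as well. The reacting atoms form a ring of four atoms at the saddle point.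

Geometry of the saddle point next. The optimised structure has a C8-C1 distance of 1.72 Å at the transition state, to be set against a C8-C1 distance of 1.55 Å at the product end of the path. The blind forecast of 2.05 Å for C8-C1 at the transition state is 0.33 Å longer than the calculated value. The other contact comes out as an N4-C5 distance of 2.54 Å, and the finished ring has an N4-C5 distance of 1.48 Å at the product end of the path. For this second length, the blind forecast of 2.80 Å for N4-C5 at the transition state is 0.26 Å longer than the calculated value.

How high is the climb? Convention for my energies: the level is ωB97M-V/def2-TZVP//B3LYP-D3(BJ)/def2-SVP in the gas phase and the energies are given in electronic energy, unless something else is named; a barrier is counted from the separated molecules. Across the three functionals, the barrier in electronic energy above the separated molecules in the gas phase, always with the saddle point and the minima on both sides as optimised at B3LYP-D3(BJ)/def2-SVP, comes to 16.3 kcal/mol at B3LYP-D3(BJ)/def2-SVP, 19.7 kcal/mol at M06-2X/def2-TZVP and 17.4 kcal/mol at ωB97M-V/def2-TZVP. As to the height, the blind forecast of 15.0 kcal/mol for the barrier in electronic energy above the separated molecules at ωB97M-V/def2-TZVP//B3LYP-D3(BJ)/def2-SVP in the gas phase lies 2.4 kcal/mol under the calculated value.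

A look at where that energy goes, for my own bookkeeping: the 15.6 kcal/mol of electronic energy to distort partner A, the 49.3 kcal/mol of electronic energy to distort partner B and the electronic interaction energy of -48.6 kcal/mol between them add up to the barrier of 16.3 kcal/mol in electronic energy above the separated molecules at B3LYP-D3(BJ)/def2-SVP in the gas phase.

How far have the bonds come at the saddle point? A note on definitions: bond orders are Wiberg bond orders in the IAO basis and charges are IAO charges, at B3LYP-D3(BJ)/def2-SVP. In the calculation, C8-C1 has made 72% of its change in bond order at the transition state, while N4-C5 has made 8% of its change in bond order. Averaged, on average the two forming bonds stand at 40% of their change in bond order. The path itself is worth noting down: the path runs in two stages through a single transition state, with no minimum between them. Charge moves between the molecules too: partner A has given up 0.54 e of charge at the transition state. On N4 the calculation puts -0.29 e on N4 at the reactant end of the path and -0.50 e on N4 at the transition state. That leaves the place of the saddle point on the path: the blind forecast that the transition state would be early does not hold: the saddle point is central.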